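`C[C:9](C)([S@@+:8]([CH2-:3])[c:5]1ccccc1Cl)[CH3:2]`

Let us begin with what hangs on the sulfur. S8 bears a formal positive charge and holds three carbons: C3, a methylene end with the formal negative charge; C5, a ring carbon of an aryl group with a chlorine on the neighbouring ring position; and C9, the quaternary carbon of a tert-butyl group. C9 carries three methyl carbons, and one of them, C2, holds the hydrogen H2 that we care about.

We write the step across the board: `C[C:9](C)([S@@+:8]([CH2-:3])[c:5]1ccccc1Cl)[CH3:2]>>Clc1cccc[c:5]1[S:8][CH3:3].C[C:9](C)=[CH2:2]`.

The step drawn here, read from left to right, is an alpha',beta elimination of a free sulfonium ylide over five centres, the ylide carbon taking the beta hydrogen, giving an alkene and a sulfide.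

Comparing the two sides, H2-C3 forms, H2-C2 breaks and C9-S8 breaks, while C2-C9 rises to a double bond. In the sulfide, S8 keeps C3 and C5.

What would one expect from these groups alone? The forecaster reasoned that positive character on the tertiary carbon C9 would be well stabilized by its methyl groups. The forecaster argued that this would encourage early carbon-sulfur cleavage. The forecaster reasoned that the chlorophenyl group would make sulfur a better leaving group and would slightly weaken the basicity of C3. Both influences should leave the hydrogen transfer less advanced than the carbon-sulfur cleavage. The forecaster pictured C9-S8 already stretched at the saddle point, with H2 still closer to C2 than to C3. The forecaster judged that a weak carbon-sulfur bond and a reactive ylide would pull the barrier down, and that a methyl hydrogen of low acidity would push it up.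

Now to the structures themselves. Where do the breaking bonds start? The reactant has a C9-S8 distance of 1.92 Å at the reactant end of the path and an H2-C2 distance of 1.10 Å. The calculation locates a saddle point with a single imaginary frequency of 343i cm-1. Which motion carries that mode? H2-C3 makes up 78% of the stretching of the three forming and breaking bonds in the imaginary mode. The optimised structure has H2-C3 at 1.78 Å and H2-C2 at 1.19 Å and C9-S8 at 2.45 Å at the transition state. The forecast of 2.45 Å for C9-S8 turned out exactly right, which counts as a hit. On the new partner of the hydrogen, the forecast of 1.48 Å for H2-C3 turned out 0.30 Å too short. In the sulfide we find an H2-C3 distance of 1.10 Å at the product end of the path.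

How far has each bond come? We need a common scale, and by bond order is meant the Wiberg bond order in the IAO basis, by charge the IAO charge, at B3LYP-D3(BJ)/def2-SVP. On that scale the saddle point has a bond order of 0.35 for C9-S8 at the transition state, with a bond order of 0.73 for H2-C2 and a bond order of 0.22 for H2-C3. C9-S8 has covered 56% of the way to its product bond order. H2-C3 has covered 23% of the way to its product bond order, and H2-C2 has covered 24% of the way to its product bond order. The blind forecast that C9-S8 would be further along than H2-C3 at the transition state holds: C9-S8 is further along than H2-C3 at the transition state. On average the three forming and breaking bonds stand at 34% of their change in bond order at the transition state, and the transition state is early.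

We turn to energies. What follows is electronic energy at ωB97M-V/def2-TZVP on geometries from B3LYP-D3(BJ)/def2-SVP in the gas phase, with each barrier counted from the minimum at the reactant end of the path, wherever nothing else is named. How high is the climb, then? Keeping the structures of the saddle point and of the minima on both sides as B3LYP-D3(BJ)/def2-SVP gave them, the barrier in electronic energy above the minimum at the reactant end of the path in the gas phase is 8.5 kcal/mol at B3LYP-D3(BJ)/def2-SVP, 10.6 kcal/mol at B3LYP-D3(BJ)/6-31G(d), 12.1 kcal/mol at B3LYP-D3(BJ)/def2-TZVP, 18.1 kcal/mol at ωB97X-D/def2-TZVP and 19.2 kcal/mol at ωB97M-V/def2-TZVP. The blind forecast of 21.0 kcal/mol for the barrier in electronic energy above the minimum at the reactant end of the path at ωB97M-V/def2-TZVP//B3LYP-D3(BJ)/def2-SVP in the gas phase turned out 1.8 kcal/mol too high, which counts as a hit.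

Where does the step end? It closes with a reaction energy of -36.8 kcal/mol at ωB97M-V/def2-TZVP//B3LYP-D3(BJ)/def2-SVP in the gas phase, in electronic energy, between the minima at the two ends of the path.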